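The question: for the step `c1csc([C:2]#[N+:6][O-:5])c1.CO[C:7]#[CH:8]>>CO[c:7]1[c:2](-c2cccs2)[n:6][o:5][cH:8]1`, which bonds change, how far have they come at the transition state, how high is the barrier, and where does the step end?

Two bonds have to form, C2-C7 and O5-C8, and the drawing shows no bond breaking. C2-N6 and C7-C8 are drawn as triple bonds on the left, and both stand in the new ring on the right. That ring has five atoms: C2, C7, C8, O5 and N6. On the left, C2 carries the thiophene ring, N6 bears a formal positive charge, and O5, bonded to N6, bears a formal negative charge. In the other molecule, C7 carries the methoxy group through its oxygen, and C8 is the terminal carbon with one hydrogen. Both groups stay where they are in the product: the thiophene ring on C2 and the methoxy group on C7.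

As drawn, from left to right, this step is a 1,3-dipolar cycloaddition of a nitrile oxide to an alkyne. Partner A is `[O-:5][N+:6]#[C:2]c1cccs1`, which bears C2, O5 and N6, and partner B is `[CH:8]#[C:7]OC`, which bears C7 and C8.

What does the saddle point look like? The optimised structure has lengths of 2.22 Å for C2-C7 and 2.34 Å for O5-C8 at the transition state. The path reaches C2-C7 measuring 1.44 Å at the product end of the path and O5-C8 measuring 1.35 Å.

How far have the bonds come? Here, by bond order is meant the Wiberg bond order in the IAO basis, by charge the IAO charge, at B3LYP-D3(BJ)/def2-SVP. The bond order of C2-C7 at the transition state, 0.25, and that of O5-C8, 0.20, are about the same. The two forming bonds have made 20% of their change in bond order on average at the transition state. The saddle point is early. The other ring bonds stand at a C2-N6 bond order of 2.04 at the transition state, a C7-C8 bond order of 2.49 and an N6-O5 bond order of 1.44. Does anything intervene between the two ends of the path? In the calculation, the path runs in one stage, with a synchronicity of 0.91 at the transition state.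

Which partner supplies electrons to the other? The frontier orbitals come first: the gap from the HOMO of partner B to the LUMO of partner A at B3LYP-D3(BJ)/def2-SVP, 4.9 eV, is smaller than the gap from the HOMO of partner A to the LUMO of partner B at B3LYP-D3(BJ)/def2-SVP, 7.7 eV. The structure itself carries a net charge of 0.01 e on partner A at the transition state and a net charge of -0.01 e on partner B at the transition state.

What does it cost to bend each partner into shape? For the energies, unless the sentence names something else, read every energy as electronic energy at PBE0-D3(BJ)/def2-TZVP on geometries from B3LYP-D3(BJ)/def2-SVP in the gas phase and every barrier as measured from the separated molecules. The computed cost is this: the electronic distortion energy of partner B at B3LYP-D3(BJ)/def2-SVP in the gas phase, 7.2 kcal/mol, is smaller than that of partner A, 17.4 kcal/mol. Against that cost stands an electronic interaction energy of -12.9 kcal/mol between the two distorted partners at the transition state at B3LYP-D3(BJ)/def2-SVP in the gas phase.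

How high is the barrier? The calculation gives a barrier of 14.5 kcal/mol at PBE0-D3(BJ)/def2-TZVP//B3LYP-D3(BJ)/def2-SVP in the gas phase, in electronic energy, above the separated molecules.

Where does the step end? The five-membered ring closes with a -87.8 kcal/mol reaction energy at PBE0-D3(BJ)/def2-TZVP//B3LYP-D3(BJ)/def2-SVP in the gas phase, in electronic energy, between the separate, relaxed molecules of the two sides.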